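`C=C[N:8]=[N+:4]=[N-:3].Fc1ccccc1[C:7]#[CH:9]>>C=C[n:8]1[n:4][n:3][c:7](-c2ccccc2F)[cH:9]1`

`C=CC[N:8]=[N+:4]=[N-:3].Fc1ccccc1[C:7]#[CH:9]>>C=CC[n:8]1[n:4][n:3][c:7](-c2ccccc2F)[cH:9]1`

Each of the two reactions drawn here, read from left to right, is a 1,3-dipolar cycloaddition of an azide to an alkyne.

What stays the same in the vinyl member and the allyl member is the alkyne and the reacting core. The alkyne is a terminal one: a phenyl ring carries the triple bond and, on the adjacent ring carbon, a fluorine atom. C7 is the alkyne carbon bonded to that ring, and C9 is the alkyne carbon that bears hydrogen. In each azide a chain of three nitrogen atoms runs N8, N4, N3, with the formal positive charge on N4 and the formal negative charge on N3. Two bonds form in each reaction: N8-C9 and N3-C7. No bond is drawn as breaking. The one change lies in the group on N8, an atom at which a new bond forms. In the vinyl member that group is a two-carbon alkene unit attached directly through one of its double-bonded carbons. In the allyl member a methylene carbon stands between N8 and the same alkene unit. The alkene stays intact in each reaction as drawn. Each product carries a five-membered ring of three nitrogen atoms and two carbon atoms. Within that ring N8 bears the vinyl or allyl group, C7 bears the fluorophenyl ring, and C9 keeps its hydrogen.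

Which barrier is the lower is said only for gaps over 1.0 kcal/mol; the geometries come from B3LYP-D3(BJ)/def2-SVP for both levels; the zero of both barriers is the separated molecules; electronic energy and the gas phase apply to every barrier here.

The vinyl member comes to a barrier of 20.7 kcal/mol at B3LYP/def2-SVP, the allyl member to one of 20.5 kcal/mol: 0.2 kcal/mol apart, and so too close to call.

At B3LYP-D3(BJ)/def2-SVP one finds a barrier of 15.5 kcal/mol for the vinyl member and of 13.3 kcal/mol for the allyl member: the allyl member has the lower barrier, by 2.2 kcal/mol.

Set against B3LYP/def2-SVP, B3LYP-D3(BJ)/def2-SVP moves the vinyl member's barrier by -5.2 kcal/mol and the allyl member's by -7.2 kcal/mol; the gap, the allyl member's barrier less the vinyl member's, goes from -0.2 kcal/mol to -2.2 kcal/mol: a move of 2.0 kcal/mol.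

For the 510 pairs counted in this class, which 385 reactions make up, 6.4 kcal/mol is the median size of a barrier's move and 0.6 kcal/mol that of a gap's; eight of ten gaps move by 1.4 kcal/mol or less; where the gap is called at B3LYP/def2-SVP, in 263 pairs, the order holds at B3LYP-D3(BJ)/def2-SVP in 197, turns in 7 and is too close to call in 59; this pair is among those counted.

For a further pair of this class, take the gap at B3LYP/def2-SVP as the estimate of the gap at B3LYP-D3(BJ)/def2-SVP, usually to within 1.4 kcal/mol; the barriers themselves move at least twice as far: 6.4 kcal/mol in the median against 0.6 kcal/mol; what is counted is what the change of level does to a pair's gap, not the error of either level.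

The gap of this pair moves by 2.0 kcal/mol, which lies beyond the 1.4 kcal/mol that covers eight cases of ten; at B3LYP/def2-SVP the two are too close to call; at B3LYP-D3(BJ)/def2-SVP the allyl member has the lower barrier.

How often such an estimate holds was counted on some computed cases of the class; for further cases it may hold less often.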